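A: The step as drawn is `[O:7]([CH2:4][CH:3]=[CH2:2])[c:6]1c(cc2[c:5]([cH:8]1)c(C(/C=C/c1ccc(cc1)OC)=O)co2)F>>c1c([c:5]2[C@@H:8]([CH2:2][CH:3]=[CH2:4])[C:6](=[O:7])C(F)=Cc2o1)C(/C=C/c1ccc(cc1)OC)=O`. The forecaster's first thought was that the benzene ring would give up its aromatic character, and that this should set the barrier.

B: What exactly is drawn?

A: What happens here is a Claisen shift of an allyl aryl ether. In the reactant, O7 links C6 of the ring to C4 of the allyl group. In the product, C2 is bonded to C8, C8 bears a hydrogen, and C6 is a carbonyl carbon. So C2-C8 forms and C4-O7 breaks, while C3-C4 turns into a double bond and C2-C3 falls to a single bond.

B: Would anything soften that cost?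

A: The forecaster reasoned that the fused furan ring would offer some relief. It expected the furan ring to survive largely in the dienone, so the penalty should be slightly smaller than in a simple phenyl ether. The fluorine should have only a small effect.

B: And what works against it?

A: The incoming allyl terminus should meet some resistance at C8, next to the acyl group on the furan ring. The forecaster concluded that these effects would roughly cancel.

B: What about the two bonds at the saddle point?

A: The forecaster expected C4-O7 to be stretched beyond its value in aliphatic allyl vinyl ethers, because the reaction should be less exothermic here. It expected C2-C8 to be long, with the resistance at C8 keeping it from being shorter.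

B: Now the calculation. What is it?

A: The source of both geometries and energies is a neural network potential named OrbMol v2. Barriers count from the starting minimum, as gas-phase electronic energy, save where noted. A single starting conformer stands behind the barrier.

B: What is the barrier?

A: The computation yields a 33.3 kcal/mol barrier. The blind guess of 36.0 kcal/mol for the barrier lies 2.7 kcal/mol over the calculated value.

B: And the two sides of the step, set against each other?

A: They differ by a 3.9 kcal/mol reaction energy, from one end of the path to the other.

B: How far have the bonds changed at the transition state?

A: GFN2-xTB provided the bond orders, of Wiberg's kind. The two bonds that form and break carry a bond order of 0.37 for C2-C8 at the saddle point and a bond order of 0.35 for C4-O7. The two bonds at C6 come with a bond order of 1.43 for O7-C6 and a bond order of 1.22 for C6-C8. The neighbouring ring bond has a bond order of 1.20 for C8-C5. The allyl unit carries a bond order of 1.46 for C3-C4 and a bond order of 1.46 for C2-C3.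

B: And the lengths of the two drawn bonds?

A: The bond that breaks shows a C4-O7 distance of 1.44 Å at the path's reactant end and C4-O7 measuring 2.01 Å at the saddle. The forecast of 2.12 Å for C4-O7 is 0.11 Å longer than the calculated value.

B: The new bond?

A: The optimised structures show C2-C8 measuring 1.56 Å at the path's end and C2-C8 measuring 2.13 Å at the saddle. The forecast of 2.32 Å for C2-C8 is 0.19 Å longer than the calculated value. The potential was trained to match ωB97M-V in def2-TZVPD. The energy of the saddle point was lowered by three tenths of a kcal/mol, a shift fitted to DFT on like steps.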